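In `O=[C:2]=[CH2:7].C[Si](C)(C)[CH:3]=[C:5]=O>>C[Si](C)(C)[C@@H:3]1[C:2](=O)[CH2:7][C:5]1=O`, the left-hand reactant is the parent ketene, with two hydrogens on C7 next to the carbonyl carbon C2, and the right-hand reactant is its trimethylsilyl derivative, with the trimethylsilyl group and one hydrogen on C3 next to the carbonyl carbon C5. The step drawn here, read from left to right, is a [2+2] cycloaddition of two ketenes to a cyclobutane-1,3-dione. Two bonds form between the molecules: C7-C5 joins the methylene carbon of the parent ketene to the carbonyl carbon of the silylated one, and C2-C3 joins the carbonyl carbon of the parent ketene to the carbon that bears silicon. C7-C2 and C3-C5, each drawn as the carbon-carbon double bond of a ketene, each drops to a single bond. In the product `C[Si](C)(C)[CH:3]1[C:2](=O)[CH2:7][C:5]1=O`, a four-membered ring, the carbonyl carbons C2 and C5 stand opposite each other, with the methylene carbon C7 between them on one side and C3 on the other. The barriers told here are electronic energies, all at B3LYP-D3(BJ)/def2-SVP; no structure was relaxed in a solvent model: each such model acts on the gas-phase geometries as they are; the zero of every barrier is the separated molecules. For this step a barrier of 22.2 kcal/mol in the gas phase stands beside one of 17.8 kcal/mol in a conductor-like polarizable continuum model of acetonitrile: a change of -4.4 kcal/mol. Across the 45 steps counted in this class, the shift of the barrier has -4.7 kcal/mol as its median and -6.5 kcal/mol to -3.3 kcal/mol as the span of eight in ten; this step does not belong to those counted and lies within that span. Where a further step of this class comes in, to get the barrier in the conductor-like model of acetonitrile, take 4.7 kcal/mol off the one in the gas phase, the margin being 1.8 kcal/mol (so far does the span reach from its median); what the margin covers is the shift's spread among the counted steps, not a model's error. Worked through for this step, 22.2 kcal/mol less 4.7 kcal/mol equals 17.5 kcal/mol, and the calculation in the conductor-like model of acetonitrile has 17.8 kcal/mol, so that 0.3 kcal/mol lies between the two, inside the margin; the barrier in the gas phase, left as it is, lies 4.4 kcal/mol from the value computed in the conductor-like model of acetonitrile.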